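Look at the two structures with me, and begin where the forecaster began. The forecaster thought at once of a shift of the isopropenyl group along a three-atom unit. Here is the reaction: `C=[C:2](C)[CH2:4]/[C:9](O)=[N:8]/N>>C=[C:2](C)[N:8](N)[C:9](O)=[CH2:4]`.

What can you read off the drawing yourself? In the reactant `C=[C:2](C)[CH2:4]/[C:9](O)=[N:8]/N`, C2 is bonded to the methylene carbon C4, C4 is bonded to C9, and C9 carries a hydroxyl group and a double bond to N8. In the product `C=[C:2](C)[N:8](N)[C:9](O)=[CH2:4]`, C2 sits on N8. So C2-N8 forms and C4-C2 breaks. C4-C9 rises to a double bond, and C9-N8 drops to a single bond. How many atoms take part? Four, and they make a ring of four atoms at the saddle point.

How high did the forecaster expect the barrier to be? The forecaster reasoned that the migrating group keeps its point of attachment, so that only the four-membered arrangement would be open to it. It reasoned that a thermal shift of this kind should be disfavoured by its orbitals, so the barrier should be high. The forecaster judged that the substituents would offer only limited help, and that nothing would bring the barrier down dramatically.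

Where did it expect the transition state to lie? The forecaster judged the product to be slightly above the reactant in energy, so the transition state should be central. It reasoned that the forming bond to nitrogen should be a little shorter than the breaking carbon-carbon bond, because it thought of nitrogen as the smaller atom. Both bonds were expected to be stretched well beyond ordinary bonding distances.

Now the calculation, geometry before energy. At the four-membered ring the calculation gives C2-N8 at 1.62 Å and C4-C2 at 1.87 Å at the transition state. A word on the measures that come next: the charges are IAO charges and the bond orders are of Wiberg's kind, in the IAO basis, at B3LYP-D3(BJ)/def2-SVP on the data set's geometries. The calculation gives a bond order of 0.70 for C2-N8 at the transition state and a bond order of 0.62 for C4-C2. The other two ring bonds show a bond order of 1.10 for C4-C9 and a bond order of 1.51 for C9-N8. On how far each has come: C2-N8 stands at 65% of its change in bond order, and C4-C2 stands at 38% of its change in bond order. For the pair as a whole, on average the two forming and breaking bonds stand at 52% of their change in bond order.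

You now need energies, and a convention for them: energies are given in electronic energy at B3LYP-D3/TZVP in the gas phase, unless something else is named, and a barrier is counted from the reactant as the data set optimised it on its own. The energies are the RGD1 data set's own, at B3LYP-D3/TZVP; the set assigned the saddle point to this reaction with a trained classifier and reports no path followed from it at a DFT level; bond orders and charges are ours, at B3LYP-D3(BJ)/def2-SVP on the data set's geometries. For the forward step the calculation gives a barrier of 74.5 kcal/mol in electronic energy at B3LYP-D3/TZVP in the gas phase (above the reactant as the data set optimised it on its own). Between the two sides it gives a reaction energy of 20.0 kcal/mol in electronic energy at B3LYP-D3/TZVP in the gas phase (between the molecules of the two sides, each as the data set optimised it on its own). At this level the calculation puts the product further above the reactant than was forecast. For the way back it gives a reverse barrier of 54.5 kcal/mol in electronic energy at B3LYP-D3/TZVP in the gas phase (above the product as the data set optimised it on its own).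

What became of each guess? On the height: the blind forecast of 52.0 kcal/mol for the barrier in electronic energy at B3LYP-D3/TZVP in the gas phase (above the reactant as the data set optimised it on its own) came out 22.5 kcal/mol too low. On the forming bond: the blind forecast of 2.05 Å for C2-N8 at the transition state came out 0.43 Å too long. On the breaking bond: the forecast of 2.15 Å for C4-C2 came out 0.28 Å too long. On the position of the saddle point: the blind forecast that the transition state would be central holds: the saddle point is central.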